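Which bonds change when this ring opens, and what can be said about the barrier of the step?

Let us read the step from its structures: `FC(F)(F)Oc1ccc([C:5]2=[CH:7][C:8](=[O:6])[C:2](=[O:9])[O:4]2)cc1>>FC(F)(F)Oc1ccc([C:5]([CH:7]=[C:8]=[O:6])=[O:4])cc1.[C-:2]#[O+:9]`.

As drawn, from left to right, this step is a loss of carbon monoxide from a furan-2,3-dione to an alpha-oxoketene.

C5 bears the benzene ring, and the para position of that ring bears the trifluoromethoxy group. C5 is also bonded to the ring oxygen O4 and doubly bonded to C7, which bears a hydrogen. Next to C7 stands C8, a carbonyl carbon with its oxygen O6, and next to C8 stands C2, a second carbonyl carbon with its oxygen O9. C2 is bonded to O4, and the five-membered ring is complete: C5, C7, C8, C2, O4.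

Two bonds break, O4-C2 and C2-C8, and both of them are bonds of C2. C2 leaves with O9 as `[C-:2]#[O+:9]`. The C2-O9 bond is drawn double in the reactant and triple in that product, with a formal negative charge on C2 and a formal positive charge on O9. The open chain `[O:6]=[C:8]=[CH:7][C:5](=[O:4])c1ccc(OC(F)(F)F)cc1` is the other product. O4-C5 rises to a double bond, and C5 is now a ketone carbon bearing the benzene ring. C7-C5 drops to a single bond. C8-C7 rises to a double bond, and C8 is now the ketene carbon, doubly bonded to both C7 and O6. In this chain, C5 and C8 stand on either side of C7.

Every barrier here is an electronic energy at B3LYP-D3(BJ)/def2-SVP; no structure was relaxed in a solvent model: each such model acts on the gas-phase geometries as they are; each barrier stands above the reactant at its lowest located minimum. For this step a barrier of 31.7 kcal/mol in a conductor-like polarizable continuum model of acetonitrile stands beside one of 32.9 kcal/mol in the SMD (solvation model based on density) continuum model of acetonitrile; the shift with the change of model is +1.2 kcal/mol. In the class as counted, 368 steps, the same change of model shifts the barrier by +1.2 kcal/mol in the median, and by +0.9 kcal/mol to +1.5 kcal/mol in eight of ten; this step, itself counted, lies within that span. Should a further step of the class come up, add 1.2 kcal/mol to the value in the conductor-like model of acetonitrile, and the result estimates that step's barrier in the SMD model of acetonitrile; the margin on that is 0.3 kcal/mol, the farthest that the span runs from its median; the margin is as wide as the shift scatters in the class and says nothing of a model's accuracy. For the step at hand, 31.7 kcal/mol plus 1.2 kcal/mol gives 32.9 kcal/mol, the very value computed in the SMD model of acetonitrile, to the tenth; had nothing been added, 1.2 kcal/mol would lie between the two.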